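Question: which bonds change in the step `[CH:2]#[N+:8][O-:4].N#CC/[N:6]=[CH:3]/c1ccccc1>>N#CC[N:6]1[CH:2]=[N:8][O:4][C@H:3]1c1ccccc1`, where does its transition state lie, and how high is its barrier?

The ring in which the bonds change has five atoms: C2, N8, O4, C3 and N6. As drawn, from left to right, this step is a 1,3-dipolar cycloaddition of a nitrile oxide to an imine. Partner A is `[CH:2]#[N+:8][O-:4]`, which bears C2, O4 and N8, and partner B is `N#CC/[N:6]=[CH:3]/c1ccccc1`, which bears C3 and N6.

Read the structures atom by atom. In partner A, C2 carries one hydrogen and a triple bond to N8, which has the formal positive charge; N8 is bonded to O4, which has the formal negative charge. In partner B, C3 carries one hydrogen and a phenyl group and is double-bonded to N6; N6 carries a methylene group, and that methylene group bears a cyano group. Two bonds form: C2-N6 and O4-C3. As drawn, C2-N8 is triple on the left and double on the right, and N6-C3 drops to a single bond. The phenyl group therefore sits on C3, one end of the new O4-C3 bond, and the cyano-bearing methylene group sits on N6, one end of the new C2-N6 bond.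

How long are the two new bonds at the saddle point, and how far has each come? This saddle point has a single imaginary frequency of 443i cm-1, and the optimised structure shows 2.00 Å for C2-N6 and 2.46 Å for O4-C3 at the transition state. The path ends with C2-N6 at 1.39 Å at the product end of the path and O4-C3 at 1.42 Å. Charges are IAO charges and bond orders are Wiberg bond orders in the IAO basis, at B3LYP-D3(BJ)/def2-SVP. In the calculation, C2-N6 has made 33% of its change in bond order at the transition state, and O4-C3 has made 17% of its change in bond order. On average the two forming bonds stand at 25% of their change in bond order. The bonds already present in the partners carry a bond order of 2.12 for C2-N8, a bond order of 1.62 for N6-C3 and a bond order of 1.38 for N8-O4. Where on the path does this point lie? This is an early transition state.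

Which pair of frontier orbitals lies closer? Across the two partners, the gap from the HOMO of partner A to the LUMO of partner B at B3LYP-D3(BJ)/def2-SVP, 5.6 eV, is smaller than the gap from the HOMO of partner B to the LUMO of partner A at B3LYP-D3(BJ)/def2-SVP, 7.5 eV.

Now the energies: unless something else is named, barriers are counted from the complex of the two partners and given in enthalpy, in the gas phase, at ωB97M-V/def2-TZVP//B3LYP-D3(BJ)/def2-SVP. What does it cost to bend each partner into shape? For this pair, the electronic distortion energy of partner A at B3LYP-D3(BJ)/def2-SVP in the gas phase, 20.4 kcal/mol, is larger than that of partner B, 3.0 kcal/mol. Between the two bent partners stands an electronic interaction energy of -15.4 kcal/mol between the two distorted partners at the transition state at B3LYP-D3(BJ)/def2-SVP in the gas phase.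

How high is the step? The climb comes out as a barrier of 18.1 kcal/mol in enthalpy above the complex of the two partners at ωB97M-V/def2-TZVP//B3LYP-D3(BJ)/def2-SVP in the gas phase. And where does the step end? The path closes with a -31.8 kcal/mol reaction energy in enthalpy between the minima at the two ends of the path at ωB97M-V/def2-TZVP//B3LYP-D3(BJ)/def2-SVP in the gas phase.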